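What can be trusted before any calculation is the drawing: `C[O:3][C:8][CH2:6]C1OCCO1>>C[O:3]/[CH:8]=[CH:6]\C1OCCO1`. On the left, C8 carries the methoxy oxygen O3 and is joined to C6, and it has no further neighbour besides those two. C6 bears H6, a second hydrogen and a ring. That ring has five atoms, two of them oxygen, and the drawing leaves it unchanged. As drawn, from left to right, this step is a 1,2-shift of hydrogen in a singlet carbene. What has to happen can be read straight off: H6-C8 forms, H6-C6 breaks, and C6-C8 rises to a double bond. What cannot be read off is where H6 stands between its two carbons at the saddle point, how far the bonds have changed there, and what the passage costs.

Take the distances to begin with. The hydrogen starts with H6-C6 at 1.11 Å at the reactant end of the path and ends with H6-C8 at 1.09 Å at the product end of the path. Where does it stand in between? H6-C8 at the transition state, 1.32 Å, and H6-C6, 1.33 Å, are about the same.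

Distances locate atoms, so what do the bonds themselves say? Here, by bond order is meant the Wiberg bond order in the IAO basis, by charge the IAO charge, at B3LYP-D3(BJ)/def2-SVP. Each of the two bonds to H6 needs its own check. In the calculation, H6-C8 stands at 46% of its change in bond order at the transition state, and H6-C6 stands at 50% of its change in bond order. The two forming and breaking bonds have made 48% of their change in bond order on average. Placed on the path, the saddle point is central.

The carbon skeleton and the oxygen deserve the same scrutiny. The saddle point has a bond order of 1.44 for C6-C8 at the transition state and a bond order of 1.23 for O3-C8.

Which carbon gives up electron density as the hydrogen moves across? C6 carries -0.31 e on C6 at the reactant end of the path and -0.22 e on C6 at the transition state. For C8 the computed pair is 0.00 e on C8 at the reactant end of the path and -0.09 e on C8 at the transition state.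

That leaves the cost. Note that what follows is electronic energy at ωB97M-V/def2-TZVP on geometries from B3LYP-D3(BJ)/def2-SVP in the gas phase wherever nothing else is named, with each barrier counted from the minimum at the reactant end of the path. The path runs in one stage. The climb comes out as a barrier of 22.9 kcal/mol in electronic energy above the minimum at the reactant end of the path at ωB97M-V/def2-TZVP//B3LYP-D3(BJ)/def2-SVP in the gas phase. And where does the step end? At the far side stands a -47.2 kcal/mol reaction energy in electronic energy between the minima at the two ends of the path at ωB97M-V/def2-TZVP//B3LYP-D3(BJ)/def2-SVP in the gas phase.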